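The bonds to make in `F/[CH:8]=[CH:3]/[CH:5]=[CH2:2].CC(=O)OC[CH:1]=[O:6]>>CC(=O)OC[C@H:1]1[C@H:8](F)[CH:3]=[CH:5][CH2:2][O:6]1` are C8-C1 and C2-O6. No bond is drawn as lost altogether, yet the drawing changes elsewhere: C1-O6 drops to a single bond, C8-C3 and C5-C2 drop to single bonds, and C3-C5 rises to a double bond. The step drawn here, read from left to right, is a hetero-Diels-Alder reaction of a diene with a heterodienophile.

Reading the product off the drawing: the ring runs O6, C1, C8, C3, C5, C2 and back to O6, six atoms, with the fluorine on C8, the acetoxymethyl group on C1 and the new double bond between C3 and C5. The aldehyde carbon C1 ends up bonded to the fluorine-bearing carbon C8, and the aldehyde oxygen O6 to the methylene end C2.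

The saddle point here is the exo one, and at it the reacting atoms form a ring of six atoms. The saddle point and the minima on both sides were optimised at B3LYP-D3(BJ)/def2-SVP; any other level below is a single point on those geometries. Open points for me: how high is the barrier at that level, how much energy does the step give off, and what do the other two levels make of both numbers?

Convention first: unless something else is named, an energy here is an electronic energy at B3LYP-D3(BJ)/def2-SVP in the gas phase and a barrier is counted from the separated molecules. Beginning with the level of the geometries, the calculation gives a 19.1 kcal/mol barrier above the separated molecules, in electronic energy at B3LYP-D3(BJ)/def2-SVP in the gas phase. For the step as a whole, it has a -28.5 kcal/mol reaction energy between the separate, relaxed molecules of the two sides, in electronic energy at B3LYP-D3(BJ)/def2-SVP in the gas phase.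

Next, PBE0-D3(BJ)/def2-SVP, as a single point on the same saddle point and minima. Here the step comes out with an 18.1 kcal/mol barrier above the separated molecules, in electronic energy at PBE0-D3(BJ)/def2-SVP//B3LYP-D3(BJ)/def2-SVP in the gas phase. The overall step is computed at a -35.8 kcal/mol reaction energy between the separate, relaxed molecules of the two sides, in electronic energy at PBE0-D3(BJ)/def2-SVP//B3LYP-D3(BJ)/def2-SVP in the gas phase. Against the level of the geometries, in electronic energy in the gas phase, the change from B3LYP-D3(BJ)/def2-SVP to PBE0-D3(BJ)/def2-SVP//B3LYP-D3(BJ)/def2-SVP moves the barrier, counted from the separated molecules, by 1.0 kcal/mol: the two values count as about the same.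

Then comes ωB97X-D/def2-SVP, again a single point on those geometries. This single point yields a 23.5 kcal/mol barrier above the separated molecules, in electronic energy at ωB97X-D/def2-SVP//B3LYP-D3(BJ)/def2-SVP in the gas phase. For the overall step the figure is a -33.3 kcal/mol reaction energy between the separate, relaxed molecules of the two sides, in electronic energy at ωB97X-D/def2-SVP//B3LYP-D3(BJ)/def2-SVP in the gas phase. Set beside the level of the geometries, in electronic energy in the gas phase, the change from B3LYP-D3(BJ)/def2-SVP to ωB97X-D/def2-SVP//B3LYP-D3(BJ)/def2-SVP raises the barrier, counted from the separated molecules, by 4.4 kcal/mol.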